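In `N#CC[C:4]#[N+:7][S-:2].CO[C@H](C)[CH:5]=[O:6]>>CO[C@H](C)[C@@H:5]1[C:4](CC#N)=[N:7][S:2][O:6]1`, the bonds to be made are C4-C5 and S2-O6, and the multiple bonds to be opened are C4-N7 and C5-O6. As drawn, from left to right, this step is a 1,3-dipolar cycloaddition of a nitrile sulfide to a carbonyl group. This way round is one of two ways in which these two partners could add; calculation alone does not settle which way such partners take in an experiment. The nitrile sulfide `N#CC[C:4]#[N+:7][S-:2]` is a chain of C4, N7 and S2: C4 is triply bonded to N7, N7 bears the formal positive charge and the terminal S2 bears the formal negative charge. Beyond C4 stands a methylene group that carries a cyano group. The partner `CO[C@H](C)[CH:5]=[O:6]` is an aldehyde: C5 bears one hydrogen, is double-bonded to O6, and is attached to a stereocentre that carries a methyl group and a methoxy group. C4-C5 forms between the two carbon atoms, and S2-O6 forms between sulfur and the carbonyl oxygen. C5-O6 drops to a single bond, and C4-N7 drops to a double bond. The product `CO[C@H](C)[C@H:5]1[O:6][S:2][N:7]=[C:4]1CC#N` has a new five-membered ring of C4, C5, O6, S2 and N7, with no formal charges, and C5 is now a new stereocentre. Geometries from B3LYP-D3(BJ)/def2-SVP; on them electronic energies in the gas phase, barriers from the separated molecules. Between B3LYP/def2-SVP and B3LYP-D3(BJ)/def2-SVP this step's barrier moves by -8.8 kcal/mol: from 13.9 kcal/mol to 5.1 kcal/mol. Computed alike, 52 steps of its class show a median move of -7.7 kcal/mol; the middle eight tenths reach from -9.1 kcal/mol to -6.0 kcal/mol: this step lies inside that span. For a next step computed alike, put the B3LYP-D3(BJ)/def2-SVP barrier at the B3LYP/def2-SVP barrier plus the class's median, allowance 1.7 kcal/mol: no fewer than eight of ten counted steps lay within the allowance. The bare distance between this step's two barriers is 8.8 kcal/mol; with the median added the sum reads 6.2 kcal/mol and misses by 1.1 kcal/mol: within the allowance. None of the 52 steps counted is this step.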